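Two bonds have to be made in `Cl[C:6]#[N+:1][O-:8].COC[C:9](C(=O)OC)=[CH2:2]>>COC[C@@:9]1(C(=O)OC)[C:6](Cl)=[N:1][O:8][CH2:2]1`: C6-C9 and O8-C2. The step drawn here, read from left to right, is a 1,3-dipolar cycloaddition of a nitrile oxide to an alkene. And which bonds have to be broken? None goes outright in the drawing. C6-N1 drops to a double bond, and C9-C2 drops to a single bond.

Take the molecules one at a time. What do you see on the left? The nitrile oxide `[O-:8][N+:1]#[C:6]Cl` is a chain of three heavy atoms, C6, N1 and O8, with a chlorine on C6. C6 is triple-bonded to N1, N1 carries the formal positive charge and O8 the formal negative charge. So the two ends of that chain are C6 and O8, and you have already met them as the atoms that take up the new bonds.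

Now the partner. The alkene `[CH2:2]=[C:9](COC)C(=O)OC` has its double bond between C9 and C2. C2 is a methylene end, with two hydrogens and nothing else. C9 carries two groups: a methoxymethyl group and a methyl ester group. Which end of the alkene goes to which end of the chain? As drawn, the chain's carbon C6 joins C9, the carbon with the two groups, and O8 joins the methylene end C2.

What is new in the product `COC[C@:9]1(C(=O)OC)[CH2:2][O:8][N:1]=[C:6]1Cl`? It has a ring of five atoms: C9, C6, N1, O8 and C2. The formal charges are gone. C6 keeps its chlorine, and C9 now has four carbon neighbours and is drawn as a stereocentre.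

Both barriers are electronic energies in the gas phase, counted from the separated molecules, on geometries from B3LYP-D3(BJ)/def2-SVP. From B3LYP/def2-SVP to B3LYP-D3(BJ)/def2-SVP this step's barrier goes from 13.1 kcal/mol to 3.9 kcal/mol: by -9.2 kcal/mol. That move has a median of -7.7 kcal/mol in its class (1,453 steps computed alike) and runs from -9.1 kcal/mol to -6.3 kcal/mol in eight of ten: this step lies under the lower end of that span. Add the class's median to a barrier at B3LYP/def2-SVP: in eight of ten or more of these steps the sum lay within 1.4 kcal/mol of the barrier at B3LYP-D3(BJ)/def2-SVP; on a next step of the class allow for as much. This step's own sum, 5.4 kcal/mol, misses its barrier at B3LYP-D3(BJ)/def2-SVP by 1.5 kcal/mol: more than the allowance.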